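`O=C1CC[N+:7](=[CH2:9])[N-:3]1.C[C:6]([N+](=O)[O-])=[CH2:4]>>C[C@:6]1([N+](=O)[O-])[N:3]2C(=O)CC[N:7]2[CH2:9][CH2:4]1`

`O=C1CC[N+:7](=[CH2:9])[N-:3]1.C[C:6](C=O)=[CH2:4]>>C[C@:6]1(C=O)[N:3]2C(=O)CC[N:7]2[CH2:9][CH2:4]1`

Read from left to right, both reactions drawn here are of one class: each is a 1,3-dipolar cycloaddition of an azomethine imine to an alkene.

One group separates the two reactions: C6 of the alkene carries a nitro group in the nitro member and a formyl group in the formyl member. The dipole is one molecule in both, a five-membered ring that holds two adjacent nitrogens, two methylene groups and a carbonyl group. In that ring N3 bears the formal negative charge and is bonded to the carbonyl carbon. N7 bears the formal positive charge and is joined by a double bond to C9, a methylene carbon outside the ring. In each alkene, C4 is a methylene end, double-bonded to C6, and C6 also carries a methyl group. Two bonds form in each reaction, C9-C4 and N3-C6. C9-N7 drops to a single bond, and C4-C6 drops to a single bond. The changed group therefore stands directly on C6, an atom that takes on a new bond. Each product is a bicycle of two five-membered rings that share a nitrogen-nitrogen bond. The new ring runs through N3, C6, C4, C9 and N7, and in it C6 holds the methyl group and the nitro or formyl group.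

All barriers here are electronic energies in the gas phase; one set of geometries, from B3LYP-D3(BJ)/def2-SVP, serves both levels; a gap is called only where it is larger than 1.0 kcal/mol; both members' barriers are counted from the separated molecules. The members are compared by their exo transition states, and the endo ones are left out.

At M06-2X/def2-TZVP the barrier is 6.5 kcal/mol for the nitro member and 7.9 kcal/mol for the formyl member; the nitro member's is the lower by 1.4 kcal/mol.

At ωB97M-V/def2-TZVP the calculation gives 5.9 kcal/mol for the nitro member and 7.2 kcal/mol for the formyl member: the two lie 1.3 kcal/mol apart, and the nitro member has the lower barrier.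

With the change of level the nitro member's barrier moves by -0.6 kcal/mol and the formyl member's by -0.7 kcal/mol; taken as the formyl member's barrier less the nitro member's, the gap is +1.4 kcal/mol at M06-2X/def2-TZVP and +1.3 kcal/mol at ωB97M-V/def2-TZVP, a move of 0.1 kcal/mol.

With 242 pairs of 267 reactions of this class counted, a gap moves by 0.2 kcal/mol in the median where a barrier moves by 0.7 kcal/mol (sizes alone), and by 0.4 kcal/mol or less in eight pairs of ten; of the 189 pairs with a called gap at M06-2X/def2-TZVP the order is the same at ωB97M-V/def2-TZVP for 182, the other way round for none and too close to call for 7; this pair is among those counted.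

Turning to a further pair of the class, the gap at M06-2X/def2-TZVP stands for the gap at ωB97M-V/def2-TZVP, give or take 0.4 kcal/mol in eight cases of ten; against a gap's 0.2 kcal/mol, a barrier's own median move is 0.7 kcal/mol: twice as much or more; what is counted is what the change of level does to a pair's gap, not the error of either level.

For this pair the gap's move is 0.1 kcal/mol: within the 0.4 kcal/mol that covers eight cases of ten; the pair's order holds: the nitro member has the lower barrier at M06-2X/def2-TZVP and at ωB97M-V/def2-TZVP.

How often such an estimate holds was counted on some computed cases of the class; for further cases it may hold less often.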